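`C[N+:5](=[CH2:6])[CH2-:3].CS[C:1]#[C:7]C>>CS[C:1]1=[C:7](C)[CH2:6][N:5](C)[CH2:3]1`

`C=C/[CH:6]=[N+:5](\C)[CH2-:3].CS[C:1]#[C:7]C>>C=C[C@H:6]1[N:5](C)[CH2:3][C:1](SC)=[C:7]1C`

The pair shown is made of two reactions of a single class: from left to right as drawn, a 1,3-dipolar cycloaddition of an azomethine ylide to an alkyne each time.

Both members have the same alkyne on the left-hand side, `CS[C:1]#[C:7]C`, with the methylthio group on C1 and a methyl group on C7. Its partner in each member is an azomethine ylide built on the atoms C3, N5 and C6: N5 bears a methyl group and a formal positive charge, and C3 is a methylene end with a formal negative charge. The hydrogen member starts from `C[N+:5](=[CH2:6])[CH2-:3]`, the vinyl member from `C=C/[CH:6]=[N+:5](\C)[CH2-:3]`. The right-hand side of each is a single molecule with a five-membered ring of C1, C7, C6, N5 and C3: `CS[C:1]1=[C:7](C)[CH2:6][N:5](C)[CH2:3]1` in the hydrogen member, `C=C[C@H:6]1[N:5](C)[CH2:3][C:1](SC)=[C:7]1C` in the vinyl member. The two new bonds are C6-C7 and C3-C1. The C6-N5 double bond drops to a single bond, C7-C1 is a triple bond on the left and a double bond on the right, and the formal charges on N5 and C3 are gone. The one group changed stands directly on C6, an atom whose bonds change, on both sides: a hydrogen atom in the hydrogen member occupies the position of the vinyl group in the vinyl member.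

At neither level is a structure relaxed again: reactants and products stand as optimised at B3LYP-D3(BJ)/def2-SVP; lower means more negative or less positive, and a lower member is named only where the two differ by more than 1.0 kcal/mol; for both members the reaction energy is taken between the separate, relaxed molecules of the two sides, right-hand side less left-hand side; what is compared throughout is the electronic reaction energy in the gas phase.

The hydrogen member's reaction energy at B3LYP/def2-SVP amounts to -77.7 kcal/mol, the vinyl member's to -68.3 kcal/mol; the two differ by 9.4 kcal/mol, with the hydrogen member the lower.

For the reaction energy at B3LYP-D3(BJ)/def2-SVP the calculation returns -85.5 kcal/mol for the hydrogen member and -77.6 kcal/mol for the vinyl member: the hydrogen member is lower in reaction energy by 7.9 kcal/mol.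

The difference, the vinyl member's reaction energy less the hydrogen member's, is what a formal exchange would cost or give: the vinyl member's reaction forwards together with the hydrogen member's backwards.

The step from B3LYP/def2-SVP to B3LYP-D3(BJ)/def2-SVP changes the reaction energy of the hydrogen member by -7.8 kcal/mol and that of the vinyl member by -9.3 kcal/mol: the difference goes from +9.4 kcal/mol to +7.9 kcal/mol, a change of 1.5 kcal/mol.

From 374 reactions of this class 545 pairs were formed and counted: 0.6 kcal/mol is the median size of a difference's change, 7.2 kcal/mol that of a reaction energy's shift; in eight pairs out of ten the change is 1.1 kcal/mol or less; 483 pairs can be ranked at B3LYP/def2-SVP, and at B3LYP-D3(BJ)/def2-SVP the ranking is unchanged in 462, reversed in none and lost, as too close, in 21; this pair is part of that count.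

If the pair is a new one of this class, the difference at B3LYP-D3(BJ)/def2-SVP can be put equal to the one at B3LYP/def2-SVP, a rule that is off by 1.1 kcal/mol or less eight times out of ten; the ranking is kept in 462 of 483 ranked pairs; for a single reaction energy the median shift is 7.2 kcal/mol, two times the difference's 0.6 kcal/mol or more; whether either level is right in itself, these counts do not say.

Carried over unchanged, this pair's difference would be off by 1.5 kcal/mol, outside the 1.1 kcal/mol allowed; the ranking is the same both times: the hydrogen member lies lower at B3LYP/def2-SVP and at B3LYP-D3(BJ)/def2-SVP.

How often such an estimate holds was counted on some computed cases of the class; for further cases it may hold less often.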